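`C[N:6]([CH2:2][CH:3]=[CH2:4])[C:8](c1ccc(C#N)cc1)=[CH2:9]`

At the saddle point of this step six atoms form the ring in which the bonds change, and its shape is a chair: N6, C2, C3, C4, C9 and C8. Which bonds are they? The structures have to say that. The step as drawn is `C[N:6]([CH2:2][CH:3]=[CH2:4])[C:8](c1ccc(C#N)cc1)=[CH2:9]>>C/[N:6]=[C:8](/c1ccc(C#N)cc1)[CH2:9][CH2:4][CH:3]=[CH2:2]`. On the left N6 carries a methyl group, the allyl chain through C2, and C8; C8 bears an aryl ring with a cyano group and the methylene end C9. Reading across, C9-C4 forms and N6-C2 breaks. C8-N6 rises to a double bond and C2-C3 rises to a double bond, while C9-C8 drops to a single bond and C3-C4 drops to a single bond. The step drawn here, read from left to right, is a Claisen-type [3,3]-sigmatropic rearrangement of an allyl vinyl or allyl aryl ether, sulfide or amine.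

The saddle point and the minima on both sides were optimised at B3LYP-D3(BJ)/def2-SVP, and every other level here is a single point on those geometries. A barrier is always a barrier at some level, and a sceptic wants three things known. How high is it at the level of the geometries? What does each other level give? How far apart do those numbers lie?

The setting, unless another is named: electronic energy, B3LYP-D3(BJ)/def2-SVP, the gas phase, with a barrier measured from the reactant at its lowest located minimum. First comes the number that all the others are set against: the calculation arrives at a barrier that comes to 32.6 kcal/mol above the reactant at its lowest located minimum, in electronic energy at B3LYP-D3(BJ)/def2-SVP in the gas phase. Now the single points, one functional after another. The first of them returns a barrier that comes to 33.3 kcal/mol above the reactant at its lowest located minimum, in electronic energy at B3LYP/6-31G(d)//B3LYP-D3(BJ)/def2-SVP in the gas phase. Its neighbour in the same basis set yields a barrier that comes to 30.3 kcal/mol above the reactant at its lowest located minimum, in electronic energy at B3LYP-D3(BJ)/6-31G(d)//B3LYP-D3(BJ)/def2-SVP in the gas phase. A second functional enters with a barrier that comes to 35.5 kcal/mol above the reactant at its lowest located minimum, in electronic energy at M06-2X/6-311+G(d,p)//B3LYP-D3(BJ)/def2-SVP in the gas phase. In another basis set that functional gives a barrier that comes to 36.1 kcal/mol above the reactant at its lowest located minimum, in electronic energy at M06-2X/def2-TZVP//B3LYP-D3(BJ)/def2-SVP in the gas phase. A third functional brings a barrier that comes to 37.7 kcal/mol above the reactant at its lowest located minimum, in electronic energy at ωB97X-D/6-311+G(d,p)//B3LYP-D3(BJ)/def2-SVP in the gas phase.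

A barrier leaves open where the step ends, and that needs its own check. Where does the product lie against the reactant? The level of the geometries gives a -6.2 kcal/mol reaction energy between the reactant and the product, each at its lowest located minimum, in electronic energy at B3LYP-D3(BJ)/def2-SVP in the gas phase. The first two single points give a -8.2 kcal/mol reaction energy between the reactant and the product, each at its lowest located minimum, in electronic energy at B3LYP/6-31G(d)//B3LYP-D3(BJ)/def2-SVP in the gas phase, and then a -7.8 kcal/mol reaction energy between the reactant and the product, each at its lowest located minimum, in electronic energy at B3LYP-D3(BJ)/6-31G(d)//B3LYP-D3(BJ)/def2-SVP in the gas phase. The second functional brings a -5.4 kcal/mol reaction energy between the reactant and the product, each at its lowest located minimum, in electronic energy at M06-2X/6-311+G(d,p)//B3LYP-D3(BJ)/def2-SVP in the gas phase, and in its other basis set a -5.3 kcal/mol reaction energy between the reactant and the product, each at its lowest located minimum, in electronic energy at M06-2X/def2-TZVP//B3LYP-D3(BJ)/def2-SVP in the gas phase. The third functional comes to a -6.9 kcal/mol reaction energy between the reactant and the product, each at its lowest located minimum, in electronic energy at ωB97X-D/6-311+G(d,p)//B3LYP-D3(BJ)/def2-SVP in the gas phase.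

That leaves the last question: how far does each barrier stand from the value at the level of the geometries? Taking the levels in the same order, going from B3LYP-D3(BJ)/def2-SVP to B3LYP/6-31G(d)//B3LYP-D3(BJ)/def2-SVP, in electronic energy in the gas phase, moves the barrier, counted from the reactant at its lowest located minimum, by 0.7 kcal/mol: the two values count as about the same. Next in line, going from B3LYP-D3(BJ)/def2-SVP to B3LYP-D3(BJ)/6-31G(d)//B3LYP-D3(BJ)/def2-SVP, in electronic energy in the gas phase, lowers the barrier, counted from the reactant at its lowest located minimum, by 2.3 kcal/mol. For the second functional, going from B3LYP-D3(BJ)/def2-SVP to M06-2X/6-311+G(d,p)//B3LYP-D3(BJ)/def2-SVP, in electronic energy in the gas phase, raises the barrier, counted from the reactant at its lowest located minimum, by 2.9 kcal/mol. In its other basis set, going from B3LYP-D3(BJ)/def2-SVP to M06-2X/def2-TZVP//B3LYP-D3(BJ)/def2-SVP, in electronic energy in the gas phase, raises the barrier, counted from the reactant at its lowest located minimum, by 3.5 kcal/mol. And for the third functional, going from B3LYP-D3(BJ)/def2-SVP to ωB97X-D/6-311+G(d,p)//B3LYP-D3(BJ)/def2-SVP, in electronic energy in the gas phase, raises the barrier, counted from the reactant at its lowest located minimum, by 5.1 kcal/mol.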